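A: The forecaster reasoned that the azo bridge would leave the bicycle as dinitrogen.

B: What does the drawing offer for that?

A: The reactant is `COC[C@@]1(C)C[C@@H:8]2[CH:7]=[N:4][C@@:9]1(C)[N:5]=[N:6]2`. A six-membered ring runs through C8, C7, N4, C9, a quaternary carbon bearing the methoxymethyl and methyl groups, and a methylene carbon. N5 and N6 bridge C9 and C8 across that ring. C9 bears a methyl group and is bonded to N4, and C8 bears a hydrogen. The products are `COC[C@@]1(C)CC=CN=C1C` and `N#N`.

B: Which bonds have to change?

A: C9-N5 and N6-C8 break. N5-N6 rises to a triple bond, while C9-N4 and C8-C7 each rise to a double bond. C7-N4 drops to a single bond.

B: Which of the two breaking bonds did the forecaster pick to run ahead?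

A: The forecaster reasoned that C9-N5 would run ahead and be the longer bond at the transition state. It reasoned that the lone pair of N4 and the alkyl groups should stabilise the electron deficiency developing at C9. The forecaster expected only allylic help at C8, so N6-C8 should lag and stay the shorter bond.

B: And what of the height of the climb?

A: The forecaster argued that the release of stable dinitrogen and the new conjugation should pull the transition state toward the reactant side. It reasoned that breaking two carbon-nitrogen bonds before the triple bond is complete should still cost energy.

B: Where would that leave the saddle point?

A: The forecaster concluded that the transition state would be central. It pictured one bond stretched beyond the other and the nitrogen-nitrogen bond partway to triple.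

B: On what footing do the energies stand?

A: The level is ωB97M-V/def2-TZVP//B3LYP-D3(BJ)/def2-SVP in the gas phase and the energies are given in electronic energy, unless something else is named; a barrier is counted from the minimum at the reactant end of the path.

B: How high is the climb?

A: The calculation gives a barrier of 10.4 kcal/mol in electronic energy above the minimum at the reactant end of the path at ωB97M-V/def2-TZVP//B3LYP-D3(BJ)/def2-SVP in the gas phase. The blind forecast of 28.0 kcal/mol for the barrier in electronic energy above the minimum at the reactant end of the path at ωB97M-V/def2-TZVP//B3LYP-D3(BJ)/def2-SVP in the gas phase lies 17.6 kcal/mol over the calculated value.

B: And the step as a whole?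

A: The path ends with a -36.6 kcal/mol reaction energy in electronic energy between the minima at the two ends of the path at ωB97M-V/def2-TZVP//B3LYP-D3(BJ)/def2-SVP in the gas phase.

B: Now the geometry. What are the two breaking bonds like at the start?

A: The optimised structure has C9-N5 at 1.52 Å at the reactant end of the path and N6-C8 at 1.51 Å.

B: What about C9-N5 at the saddle point?

A: There the structure has C9-N5 at 1.82 Å at the transition state. The forecast of 2.20 Å for C9-N5 is 0.38 Å longer than the calculated value.

B: And N6-C8?

A: That bond comes in with N6-C8 at 1.83 Å. The forecast of 1.85 Å for N6-C8 is 0.02 Å longer than the calculated value and counts as a hit.

B: Which scheme do you use for the electronic side?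

A: For this step, bond orders are Wiberg bond orders in the IAO basis and charges are IAO charges, at B3LYP-D3(BJ)/def2-SVP. The saddle point has a C9-N5 bond order of 0.57 at the transition state and an N6-C8 bond order of 0.58.

B: What about the bonds that stay in place?

A: The bridge shows an N5-N6 bond order of 2.32. Within the ring the calculation finds a C9-N4 bond order of 1.25, a C8-C7 bond order of 1.24 and a C7-N4 bond order of 1.59.

B: How far along are the two breaking bonds?

A: C9-N5 has covered 38% of the way to its product bond order, and N6-C8 has covered 38% of the way to its product bond order. N6-C8 and C9-N5 are about equally far along at the transition state, with a synchronicity of 1.00 at the transition state. The blind forecast that C9-N5 would run ahead and be the longer bond does not hold.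

B: Do they move as a pair along the path?

A: Along the path N6-C8 and C9-N5 change together, and along the path the bonds change in one stage.

B: Where does all of this place the saddle point?

A: On average the two breaking bonds stand at 38% of their change in bond order at the transition state. The blind forecast that the transition state would be central does not hold: the saddle point is early.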